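What can be read off the drawn structures before any energy is asked for? The diene `[CH2:5]=[CH:4][C:2](=[CH2:7])C` carries a methyl group on C2, next to the methylene end C7; its other end, C5, is attached to C4, which bears only hydrogen. In `[CH2:9]=[C:6](Br)C(=O)OC` both the bromine and the methyl ester group stand on C6, while C9 is a bare methylene end. Two bonds form, C5-C6 and C7-C9. In the product `COC(=O)[C@@:6]1(Br)[CH2:5][CH:4]=[C:2](C)[CH2:7][CH2:9]1` C4-C2 rises to a double bond while C2-C7, C4-C5 and C6-C9 drop to single bonds, and C6 has become a ring carbon with four different neighbours. The whole change reads `C[C:2]([CH:4]=[CH2:5])=[CH2:7].COC(=O)[C:6](Br)=[CH2:9]>>COC(=O)[C@@:6]1(Br)[CH2:5][CH:4]=[C:2](C)[CH2:7][CH2:9]1`. At the saddle point the reacting atoms make a ring of six; the approach is endo, with the ester carbonyl group s-cis to the C6-C9 double bond.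

How high should the climb be? The forecaster reasoned that the ester group pulls electron density out of the alkene and that the methyl group enriches the diene. It expected a moderate barrier, pushed up somewhat by the two groups on C6. The forecaster thought that trading two pi bonds for two sigma bonds should release a great deal of energy, and it expected the doubly substituted C6 to take some of that release away.

A barrier is a number only once its convention is fixed: barriers are counted from the separated molecules; unless something else is named they are given in electronic energy, in the gas phase, at ωB97M-V/def2-TZVP//B3LYP-D3(BJ)/def2-SVP. In that convention the saddle point stands for a 15.9 kcal/mol barrier in electronic energy above the separated molecules at ωB97M-V/def2-TZVP//B3LYP-D3(BJ)/def2-SVP in the gas phase. The blind forecast of 19.5 kcal/mol for the barrier in electronic energy above the separated molecules at ωB97M-V/def2-TZVP//B3LYP-D3(BJ)/def2-SVP in the gas phase was 3.6 kcal/mol too high. On the energy of the finished ring, the blind forecast of -36.0 kcal/mol for the reaction energy in electronic energy between the separate, relaxed molecules of the two sides at ωB97M-V/def2-TZVP//B3LYP-D3(BJ)/def2-SVP in the gas phase was 15.0 kcal/mol too high.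

Is that the only barrier this saddle point has? What must be known next is the vibrational ground level: going from electronic energy to electronic energy with zero-point energy at B3LYP-D3(BJ)/def2-SVP in the gas phase raises the barrier, counted from the separated molecules, by 1.4 kcal/mol. Then the thermal content: going from electronic energy to enthalpy at B3LYP-D3(BJ)/def2-SVP in the gas phase moves the barrier, counted from the separated molecules, by 0.9 kcal/mol, which counts as about the same. The free energy of activation is the free energy of the saddle point minus that of the starting molecules, with thermal and entropic terms counted at a stated temperature and standard state. For this step, going from electronic energy to free energy (harmonic, 1 atm) at B3LYP-D3(BJ)/def2-SVP in the gas phase raises the barrier, counted from the separated molecules, by 14.5 kcal/mol. How are the softest vibrations handled? With the alternative treatment, going from electronic energy to free energy (low modes after Grimme, 1 atm) at B3LYP-D3(BJ)/def2-SVP in the gas phase raises the barrier, counted from the separated molecules, by 15.0 kcal/mol. Which standard state is meant remains to be asked, and with the harmonic treatment the other choice leaves a 28.6 kcal/mol barrier in free energy (harmonic, 1 M) above the separated molecules at ωB97M-V/def2-TZVP//B3LYP-D3(BJ)/def2-SVP in the gas phase.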